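The 2-pyridyl member: `[CH:4]#[N+:2][CH2-:6].c1ccc([C:3]#[CH:8])nc1>>c1ccc([C:3]2=[CH:8][CH2:6][N:2]=[CH:4]2)nc1`

The methoxymethyl member: `[CH:4]#[N+:2][CH2-:6].COC[C:3]#[CH:8]>>COC[C:3]1=[CH:8][CH2:6][N:2]=[CH:4]1`

One class holds both reactions shown: taken from left to right as drawn, either one is a 1,3-dipolar cycloaddition of a nitrile ylide to an alkyne.

The same nitrile ylide, `[CH:4]#[N+:2][CH2-:6]`, stands on the left-hand side of both reactions: C4 carries one hydrogen and a triple bond to N2, C6 is a methylene end, and the formal charges are plus on N2 and minus on C6. Beside it stands a terminal alkyne with a triple bond between C3 and C8: `c1ccc([C:3]#[CH:8])nc1` in the 2-pyridyl member, `COC[C:3]#[CH:8]` in the methoxymethyl member. The right-hand side of each is one neutral molecule with a five-membered ring of C3, C8, C6, N2 and C4: `c1ccc([C:3]2=[CH:8][CH2:6][N:2]=[CH:4]2)nc1` and `COC[C:3]1=[CH:8][CH2:6][N:2]=[CH:4]1`. Two bonds form, C4-C3 and C6-C8, and these close the ring. C3-C8 is a double bond on the right, and the carbon-nitrogen triple bond of the ylide stands there as a double bond; both formal charges are gone. No pair of atoms bonded on the left is apart on the right.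

The one group that is changed sits on C3, an atom whose bonds change, on both sides: at the alkyne end on the left, on a ring atom on the right. In the 2-pyridyl member it is a pyridine ring, joined to C3 through the ring carbon next to its nitrogen. In the methoxymethyl member it is a methylene carbon joined to C3, carrying an oxygen with a methyl group.

The level B3LYP-D3(BJ)/def2-SVP and the gas phase are common to the four reaction energies; one definition serves both members: right-hand side less left-hand side, taken between the separate, relaxed molecules of the two sides; lower means further towards the negative; at 1.0 kcal/mol or less apart, two reaction energies are too close to call; the four numbers rest on the structures optimised at B3LYP-D3(BJ)/def2-SVP, on which the harmonic frequencies are computed at the same level; each free energy is that of ideal gases at 1 atm and 298.15 K; both reactions join two molecules into one; the entropy lost with the free motion of two molecules enters only the free energy, with a plus sign.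

Taken in electronic energy, the reaction energy is -95.7 kcal/mol in the 2-pyridyl member's case and -93.7 kcal/mol in the methoxymethyl member's; the difference comes to 2.0 kcal/mol, and the lower value belongs to the 2-pyridyl member.

The reaction energies in free energy are -76.8 kcal/mol (the 2-pyridyl member) and -75.0 kcal/mol (the methoxymethyl member); the difference comes to 1.8 kcal/mol, and the lower value belongs to the 2-pyridyl member.

Run the methoxymethyl member's reaction forwards and the 2-pyridyl member's backwards, on paper: the energy of that exchange is the methoxymethyl member's reaction energy less the 2-pyridyl member's.

The 2-pyridyl member's reaction energy shifts by +18.9 kcal/mol between electronic energy and free energy; the methoxymethyl member's shifts by +18.7 kcal/mol: the difference goes from +2.0 kcal/mol to +1.8 kcal/mol, a change of 0.2 kcal/mol.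

For this class the count runs over 330 pairs, which draw on 305 reactions: a pair's difference changes by a median of 0.4 kcal/mol, against 19.2 kcal/mol for a reaction energy alone, both as sizes; in eight pairs out of ten the change is 0.8 kcal/mol or less; for the 193 pairs that can be ranked in electronic energy, the ranking in free energy is the same in 169, reversed in none and too close to call in 24; this pair was itself counted for the class.

Given a further pair from this class, estimate the difference in free energy by the one in electronic energy; eight times out of ten the two lie within 0.8 kcal/mol; the ranking is kept in 169 of 193 ranked pairs; for a single reaction energy the median shift is 19.2 kcal/mol: at least twice a difference's 0.4 kcal/mol; what is measured is the change of the kind of energy, not the error of the harmonic treatment.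

For this pair the rule is off by 0.2 kcal/mol, a miss within the 0.8 kcal/mol that covers eight pairs in ten; and the 2-pyridyl member keeps the lower reaction energy from electronic energy to free energy.

How often such an estimate holds was counted on some computed cases of the class; for further cases it may hold less often.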